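Notes for later on this step, starting from the drawing: `COC[NH2+:8][BH3-:7].N#CC[N:1]=[CH2:5]>>COC[NH:8][BH2:7].N#CC[NH:1][CH3:5]`. On the left, N8 bears a methoxymethyl group, one plain hydrogen, the named hydrogen H8 and the boron B7, and it has a positive formal charge. B7 bears two plain hydrogens and the named hydrogen H7, and it has a negative formal charge. On the other partner, N1 is doubly bonded to C5, a methylene end, and N1 also bears a cyanomethyl group. The cyano group and the methoxy oxygen are drawn alike on both sides.

As drawn, from left to right, this step is a transfer of two hydrogens from an amine borane to an imine.

H8 leaves N8 for N1, and H7 leaves B7 for C5. H8-N1 and H7-C5 are the two bonds that form, and H8-N8 and B7-H7 are the two that break. C5-N1 drops to a single bond. On the right-hand side, N8 and B7 carry no formal charge, N8 keeps one hydrogen and B7 keeps two. N1 now holds the former H8, and C5 has become a methyl group on N1.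

The energies need a convention: unless the sentence names something else, read every energy as electronic energy at B3LYP-D3(BJ)/def2-SVP in the gas phase and every barrier as measured from the complex of the two partners. For the bonds, by bond order is meant the Wiberg bond order in the IAO basis. The path has a single stage.

For the four bonds H8-N1, H7-C5, H8-N8 and B7-H7, the point at 2% of the stretch of the path in which the bonds change has an electronic energy at B3LYP-D3(BJ)/def2-SVP in the gas phase of 5.1 kcal/mol above the complex of the two partners, with 1.79 Å for H8-N1 (bond order 0.10), 2.11 Å for H7-C5 (0.06), 1.04 Å for H8-N8 (0.80), 1.24 Å for B7-H7 (0.90).

How high is the barrier? The calculation gives a barrier that comes to 12.5 kcal/mol above the complex of the two partners, in electronic energy at B3LYP-D3(BJ)/def2-SVP in the gas phase. Beside it stands a barrier that comes to 18.5 kcal/mol above the complex of the two partners, in electronic energy at ωB97M-V/def2-TZVP//B3LYP-D3(BJ)/def2-SVP in the gas phase.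

Where does the transition state lie? 50% of the stretch of the path in which the bonds change lies before the transition state.

And what do the four bonds look like at that place on the path? The point at 50% of the stretch of the path in which the bonds change has an electronic energy at B3LYP-D3(BJ)/def2-SVP in the gas phase of 12.5 kcal/mol above the complex of the two partners, with 1.50 Å for H8-N1 (bond order 0.29), 1.36 Å for H7-C5 (0.46), 1.15 Å for H8-N8 (0.61), 1.40 Å for B7-H7 (0.48).

Is the transition state early or late? At the transition state the four forming and breaking bonds stand, on average, at 39% of their change in bond order; under 40% counts as early and over 60% as late, so it is early; the per cent of the stretch measures something else, the place on the way.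

Then, for H8-N8 and B7-H7 once more, alongside H8-N1 and H7-C5, the point at 96% of the stretch of the path in which the bonds change has an electronic energy at B3LYP-D3(BJ)/def2-SVP in the gas phase of 15.7 kcal/mol below the complex of the two partners, with 1.02 Å for H8-N1 (bond order 0.85), 1.11 Å for H7-C5 (0.87), 1.95 Å for H8-N8 (0.05), 1.89 Å for B7-H7 (0.07).

The point at 96% of that stretch is not the path's end: its energy stands 19.1 kcal/mol above the minimum at the product end of the path. The step comes with a reaction energy that comes to -34.8 kcal/mol between the minima at the two ends of the path, in electronic energy at B3LYP-D3(BJ)/def2-SVP in the gas phase.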